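`COC(=O)[C:4]1=[C:2](c2ccccc2F)[N:9](C)[C:8](=[O:3])[C:7]1=[O:10]>>COC(=O)[C:4](/[C:2](c1ccccc1F)=[N:9]/C)=[C:7]=[O:10].[C-:8]#[O+:3]`

`COC(=O)[C:4]1=[C:2](c2ccco2)[N:9](C)[C:8](=[O:3])[C:7]1=[O:10]>>COC(=O)[C:4](/[C:2](c1ccco1)=[N:9]/C)=[C:7]=[O:10].[C-:8]#[O+:3]`

The two reactions shown share their class: either one, taken from left to right as drawn, is a loss of carbon monoxide from a pyrrole-2,3-dione to an imidoylketene.

The one change between the two structures is the group on C2: a 2-fluorophenyl group in the 2-fluorophenyl member, a 2-furyl group in the 2-furyl member. The left-hand side of each reaction is a single molecule built on a five-membered ring with one nitrogen and four carbons. Its ring atoms, in order, are N9, C8, C7, C4 and C2, and C2 closes the ring onto N9. C8 carries O3 and C7 carries O10, both as carbonyl oxygens, and C4 and C2 share the ring double bond. The right-hand side is two molecules: carbon monoxide, made of C8 and O3, and an open chain holding all the other atoms. Two bonds are gone, N9-C8 and C8-C7, and the ring is gone with them. The right-hand side has no bond between atoms that were unconnected on the left. Neighbours are drawn differently instead: N9-C2 rises to a double bond, C4-C2 drops to a single bond, C7-C4 rises to a double bond, and C8-O3 rises to a triple bond. On both sides of each reaction, the changed group stands on C2, an atom whose bonds change. C2 is an end of neither broken bond; its neighbour N9 is an end of N9-C8, and its neighbour C4 is bonded to C7, an end of C8-C7.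

Neither the kind of energy nor the medium changes: each number is an electronic reaction energy in the gas phase; a reaction energy is, for both members, the difference between the separate, relaxed molecules of the two sides, left-hand side subtracted from right-hand side; at neither level is a structure relaxed again: reactants and products stand as optimised at B3LYP-D3(BJ)/def2-SVP; two reaction energies within 1.0 kcal/mol of each other are too close to call; otherwise the more negative one is named as the lower.

At B3LYP-D3(BJ)/def2-SVP, 39.1 kcal/mol is computed as the reaction energy of the 2-fluorophenyl member, 43.2 kcal/mol as that of the 2-furyl member: a difference of 4.1 kcal/mol, and the 2-fluorophenyl member lies lower.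

The 2-fluorophenyl member has a reaction energy of 28.4 kcal/mol at ωB97M-V/def2-TZVP, the 2-furyl member one of 29.6 kcal/mol: the 2-fluorophenyl member is lower in reaction energy by 1.2 kcal/mol.

The difference, the 2-furyl member's reaction energy less the 2-fluorophenyl member's, is what a formal exchange would cost or give: the 2-furyl member's reaction forwards together with the 2-fluorophenyl member's backwards.

On going from B3LYP-D3(BJ)/def2-SVP to ωB97M-V/def2-TZVP the reaction energy of the 2-fluorophenyl member shifts by -10.7 kcal/mol, the one of the 2-furyl member by -13.6 kcal/mol; that takes the difference from +4.1 kcal/mol to +1.2 kcal/mol: a change of 2.9 kcal/mol.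

For this class the count runs over 202 pairs, which draw on 139 reactions: the median sizes are 10.6 kcal/mol for the shift of a reaction energy and 0.4 kcal/mol for the change of a difference; in eight pairs out of ten the change stays at 0.9 kcal/mol or less; ranking is possible at B3LYP-D3(BJ)/def2-SVP for 150 pairs: at ωB97M-V/def2-TZVP the ranking comes out the same in 135, opposite in none, too close to call in 15; that count includes this pair.

In the case of one more pair from this class, the difference at B3LYP-D3(BJ)/def2-SVP is kept as the estimate at ωB97M-V/def2-TZVP, with 0.9 kcal/mol either way covering eight cases out of ten; in 135 of the 150 ranked pairs the lower member stays the same; single reaction energies are shifted at least twice as much, 10.6 kcal/mol against 0.4 kcal/mol in the median; the 0.9 kcal/mol reflects how the differences scatter, not how accurate either level is.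

The rule, applied to this pair, misses by 2.9 kcal/mol, outside the 0.9 kcal/mol allowed; at B3LYP-D3(BJ)/def2-SVP as at ωB97M-V/def2-TZVP, the lower reaction energy belongs to the 2-fluorophenyl member.

How often such an estimate holds was counted on some computed cases of the class; for further cases it may hold less often.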